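What barrier and what transition state does the step `C[C:5](C)=[CH2:9].CN/[C:7]([OH:3])=[CH:8]/C>>CN[C:7](=[O:3])[CH:8](C)[C:5](C)(C)[CH3:9]` have?

The forecaster saw the structures, the bonds that change, the level and the medium; it saw no number of the calculation. Partner A is `C/[CH:8]=[C:7](\[OH:3])NC`, which bears H3, O3, C7 and C8, and partner B is `[CH2:9]=[C:5](C)C`, which bears C5 and C9. As drawn, C9-H3 forms, C5-C8 forms and O3-H3 breaks. C7-O3 rises to a double bond, C8-C7 drops to a single bond and C5-C9 drops to a single bond. C5 bears two methyl groups and C9 is the methylene end of partner B. C8 carries one methyl group, and C7 carries the hydroxyl group and a nitrogen with one methyl group. The reacting atoms H3, O3, C7, C8, C5 and C9 form a ring of six atoms at the transition state.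

The forecaster pictured one cyclic motion, with the enol of the amide handing H3 to C9. The forecaster reasoned that partner B carried no electron-withdrawing group, so that C5 would be a poor electrophile. It thought that C5 would turn into a quaternary centre and that the methyl group on C8 would make the approach difficult. The forecaster argued that the nitrogen on C7 should make partner A rich in electrons. It reasoned that loosening the oxygen-hydrogen bond would be easy and that forming the stable amide would offer a driving force. The forecaster concluded that the burdens should outweigh these aids for two neutral partners. It guessed a barrier on that balance.

For the geometry the forecaster expected the hydrogen transfer to run well ahead of the new carbon-carbon bond. It guessed a length for each of the two forming bonds from that picture. It reasoned that the hydrogen would stand roughly midway while the carbon-carbon bond was still incomplete. The forecaster concluded that the transition state would be central.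

Now to the calculation. The path runs in one stage, and its saddle point has a single imaginary frequency of 1255i cm-1. For the energies, barriers are counted from the separated molecules; unless something else is named they are given in electronic energy, in the gas phase, at M06-2X/def2-TZVP//B3LYP-D3(BJ)/def2-SVP. The frontier orbitals of the two partners open the account. The gap from the HOMO of partner B to the LUMO of partner A at B3LYP-D3(BJ)/def2-SVP, 7.9 eV, is larger than the gap from the HOMO of partner A to the LUMO of partner B at B3LYP-D3(BJ)/def2-SVP, 5.5 eV. The cost of bringing each partner to its shape at the saddle point is the next question. The electronic distortion energy of partner B at B3LYP-D3(BJ)/def2-SVP in the gas phase, 15.2 kcal/mol, is smaller than that of partner A, 31.4 kcal/mol. The 31.4 kcal/mol of electronic energy to distort partner A, the 15.2 kcal/mol of electronic energy to distort partner B and the electronic interaction energy of -34.5 kcal/mol between them add up to the barrier of 12.1 kcal/mol in electronic energy above the separated molecules at B3LYP-D3(BJ)/def2-SVP in the gas phase. Next comes a 21.2 kcal/mol barrier in electronic energy above the separated molecules at ωB97M-V/def2-TZVP//B3LYP-D3(BJ)/def2-SVP in the gas phase. The barrier that answers the question is a 21.3 kcal/mol barrier in electronic energy above the separated molecules at M06-2X/def2-TZVP//B3LYP-D3(BJ)/def2-SVP in the gas phase. The blind forecast of 34.0 kcal/mol for the barrier in electronic energy above the separated molecules at M06-2X/def2-TZVP//B3LYP-D3(BJ)/def2-SVP in the gas phase lies 12.7 kcal/mol over the calculated value.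

The geometry of the saddle point is the other part of the question. For the bond from H3 to C9, the end point is C9-H3 measuring 1.10 Å at the product end of the path. The optimised structure has C9-H3 measuring 1.45 Å at the transition state. The forecast of 1.35 Å for C9-H3 is 0.10 Å shorter than the calculated value and counts as a hit. For the bond between the two carbon skeletons, the end point is C5-C8 measuring 1.57 Å at the product end of the path. The computed geometry has C5-C8 measuring 2.41 Å at the transition state. On that distance, the forecast of 2.25 Å for C5-C8 is 0.16 Å shorter than the calculated value. The oxygen side of the transfer shows O3-H3 measuring 0.97 Å at the reactant end of the path and O3-H3 measuring 1.17 Å at the transition state.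

For the electronic side, charges are IAO charges and bond orders are Wiberg bond orders in the IAO basis, at B3LYP-D3(BJ)/def2-SVP. The bonds that shift in order have a C7-O3 bond order of 1.24 at the transition state, a C8-C7 bond order of 1.40 and a C5-C9 bond order of 1.41. On the transfer of charge between the partners, partner A has given up 0.04 e of charge at the transition state, and partner B has taken up 0.04 e of charge at the transition state. The motion across the saddle point is shared out as well: C9-H3 makes up 54% of the stretching of the three forming and breaking bonds in the imaginary mode, O3-H3 makes up 46% of the stretching of the three forming and breaking bonds in the imaginary mode, and C5-C8 makes up 1% of the stretching of the three forming and breaking bonds in the imaginary mode.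

What remains is the position of the saddle point on the path. C9-H3 stands at 38% of its change in bond order at the transition state, C5-C8 stands at 32% of its change in bond order, and O3-H3 stands at 41% of its change in bond order. The three forming and breaking bonds have made 37% of their change in bond order on average. O3-H3 and C9-H3 are about equally far along at the transition state. The calculation also assigns the bonds a synchronicity of 0.93 at the transition state. For the place of the saddle point between the two ends, the blind forecast that the transition state would be central does not hold: this is an early transition state.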